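`O[CH:1]1[N:2]=[CH:7][CH:8]([OH:6])[NH:9]1`

Start with the ring in which the bonds change: at the saddle point the reacting atoms form a ring of six atoms, and you can walk round it by label, O6, C7, N2, C1, N9, C8. Here is the whole step: `O[CH:1]1[N:2]=[CH:7][CH:8]([OH:6])[NH:9]1>>[H]/[N:9]=[CH:8]/[CH:7](/[N:2]=[CH:1]/O)[OH:6]`.

What do the drawings tell you? The reactant `[OH:6][CH:8]1[CH:7]=[N:2][CH:1](O)[NH:9]1` is a five-membered heterocycle that carries two hydroxyl groups. O6 sits on C8, and C7 is the neighbouring carbon, doubly bonded to N2. In the product `[H]/[N:9]=[CH:8]/[CH:7]([OH:6])/[N:2]=[CH:1]/O` the heterocycle is open and O6 sits on C7. So read the bonds off one by one. C7-O6 forms. C8-O6 breaks. C1-N9 breaks, and that opens the chain. C7-N2 drops to a single bond, C1-N2 rises to a double bond, C8-N9 rises to a double bond. You end with two imine units on either side of the carbon that now bears the hydroxyl group.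

Now the questions. How high is the barrier for such a hydroxyl shift with ring opening? And how does the figure move when the level changes? You need a convention here: barriers are counted from the minimum at the reactant end of the path; unless something else is named they are given in electronic energy, in the gas phase, at B3LYP-D3(BJ)/def2-SVP. That level is also the one at which the saddle point and the minima on both sides were optimised; every other level is a single point on those geometries.

Take the levels name by name. Across the four, on the geometries optimised at B3LYP-D3(BJ)/def2-SVP, the saddle point's and those of the minima on both sides, the barrier in electronic energy above the minimum at the reactant end of the path in the gas phase comes to 43.5 kcal/mol at B3LYP-D3(BJ)/def2-SVP, 43.5 kcal/mol at B3LYP/def2-SVP, 47.0 kcal/mol at M06-2X/def2-TZVP and 45.1 kcal/mol at ωB97M-V/def2-TZVP.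

What about the reaction energy? At the geometry's own level you get a reaction energy in electronic energy between the minima at the two ends of the path at B3LYP-D3(BJ)/def2-SVP in the gas phase that comes to 5.0 kcal/mol. Leave out the dispersion term and you find a reaction energy in electronic energy between the minima at the two ends of the path at B3LYP/def2-SVP//B3LYP-D3(BJ)/def2-SVP in the gas phase that comes to 4.6 kcal/mol. Next comes a reaction energy in electronic energy between the minima at the two ends of the path at M06-2X/def2-TZVP//B3LYP-D3(BJ)/def2-SVP in the gas phase that comes to 6.9 kcal/mol. The fourth entry is a reaction energy in electronic energy between the minima at the two ends of the path at ωB97M-V/def2-TZVP//B3LYP-D3(BJ)/def2-SVP in the gas phase that comes to 7.5 kcal/mol.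

Now the shifts of the barrier against the geometry's own level, in the same order. For the dispersion term, at B3LYP-D3(BJ)/def2-SVP, in electronic energy, the D3(BJ) dispersion term moves the barrier, counted from the minimum at the reactant end of the path, by 0.0 kcal/mol, which counts as about the same. Then, going from B3LYP-D3(BJ)/def2-SVP to M06-2X/def2-TZVP//B3LYP-D3(BJ)/def2-SVP, in electronic energy in the gas phase, raises the barrier, counted from the minimum at the reactant end of the path, by 3.5 kcal/mol. And finally, going from B3LYP-D3(BJ)/def2-SVP to ωB97M-V/def2-TZVP//B3LYP-D3(BJ)/def2-SVP, in electronic energy in the gas phase, raises the barrier, counted from the minimum at the reactant end of the path, by 1.6 kcal/mol.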